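In `C[C:9](=[CH2:2])[C:7](F)=[CH2:4].CCOC(=O)C[CH:5]=[O:1]>>CCOC(=O)C[C@@H:5]1[CH2:2][C:9](C)=[C:7](F)[CH2:4][O:1]1`, two bonds have to be made: C2-C5 and C4-O1. Nothing has to be broken outright. C5-O1 drops to a single bond, C2-C9 and C7-C4 each drop to a single bond, and C9-C7 rises to a double bond. C2 joins C5 and C4 joins O1, so a ring of six atoms closes in the product. The step drawn here, read from left to right, is a hetero-Diels-Alder reaction of a diene with a heterodienophile.

At the saddle point the reacting atoms form a ring of six atoms, in the endo shape. That structure and the minima on both sides were optimised at B3LYP-D3(BJ)/def2-SVP, and every other level named here is a single point on those geometries. One barrier alone tells a careful reader too little, so three things have to be asked. How high is this saddle point? What do the other levels give for the same structures? How far apart do the numbers stand?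

What follows is electronic energy at B3LYP-D3(BJ)/def2-SVP in the gas phase, with each barrier counted from the separated molecules, wherever nothing else is named. The starting number is an 18.4 kcal/mol barrier at B3LYP-D3(BJ)/def2-SVP in the gas phase, in electronic energy, above the separated molecules. What does B3LYP-D3(BJ)/def2-TZVP give on these structures? That single point yields a 23.2 kcal/mol barrier at B3LYP-D3(BJ)/def2-TZVP//B3LYP-D3(BJ)/def2-SVP in the gas phase, in electronic energy, above the separated molecules. And what of ωB97X-D/6-311+G(d,p), which carries another name in both its parts? The answer there is a 24.6 kcal/mol barrier at ωB97X-D/6-311+G(d,p)//B3LYP-D3(BJ)/def2-SVP in the gas phase, in electronic energy, above the separated molecules.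

A barrier says nothing about the far end of the path, so the product side needs its own question: how much energy separates the two sides of the step? The geometry's own level gives a reaction energy of -28.9 kcal/mol at B3LYP-D3(BJ)/def2-SVP in the gas phase, in electronic energy, between the separate, relaxed molecules of the two sides. The first single point brings a reaction energy of -20.7 kcal/mol at B3LYP-D3(BJ)/def2-TZVP//B3LYP-D3(BJ)/def2-SVP in the gas phase, in electronic energy, between the separate, relaxed molecules of the two sides. The second brings a reaction energy of -27.6 kcal/mol at ωB97X-D/6-311+G(d,p)//B3LYP-D3(BJ)/def2-SVP in the gas phase, in electronic energy, between the separate, relaxed molecules of the two sides.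

What size has each difference in the barrier, counted against the level of the geometry? Going from B3LYP-D3(BJ)/def2-SVP to B3LYP-D3(BJ)/def2-TZVP//B3LYP-D3(BJ)/def2-SVP, in electronic energy in the gas phase, raises the barrier, counted from the separated molecules, by 4.8 kcal/mol. For the remaining level, going from B3LYP-D3(BJ)/def2-SVP to ωB97X-D/6-311+G(d,p)//B3LYP-D3(BJ)/def2-SVP, in electronic energy in the gas phase, raises the barrier, counted from the separated molecules, by 6.2 kcal/mol.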